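Faced with `CC1=C2C[C@H]([C@](C)(CO)[OH:5])CC[C@H](C)[C@@H]2CC1=O.CC(C)[C:7](=O)[n+:8]1ccc(N2CCCC2)cc1.CC(=O)[O-:4]>>CC1=C2C[C@H]([C@](C)(CO)[O:5][C:7](=O)C(C)C)CC[C@H](C)[C@@H]2CC1=O.CC(=O)[OH:4].c1c[n:8]ccc1N1CCCC1`, the forecaster thought of one event. The step is an acyl transfer from an acyl pyridinium ion to an alcohol, with a carboxylate taking the proton. The forecaster was given the drawings, the changing bonds, the method and what was asked, but no number.

I read the drawing for myself. O5 carries H5 and sits on a carbon that bears no hydrogen. C7 is the carbonyl carbon of the isobutyryl group, and it is bonded to N8 of the pyridinium ring. That ring has six atoms and carries a pyrrolidine ring at the position opposite N8. O4 belongs to the acetate and bears the negative charge. Between the two sides, O5-C7 forms and H5-O4 forms, while C7-N8 breaks and O5-H5 breaks. I have two questions: how high is the barrier, and where does the proton sit at the saddle point? I take them in turn.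

The forecaster expected the reactants to lie as a tight ion pair. It reasoned that neutralising the charge should give up part of that attraction. The forecaster thought the pyrrolidine group should spread the positive charge. That should leave C7 less electrophilic and the pyridine a poorer leaving group than an unsubstituted one. The branched isobutyryl group and the fully substituted carbinol carbon should hinder the approach to C7, and the forecaster judged this the main cost. Against that, bare acetate should be a strong base and take the proton easily. From these items the forecaster inferred one figure for the barrier.

The forecaster reasoned next about the proton. It thought bare acetate and an oxygen bonding to a cationic acyl carbon should favour substantial proton transfer. It reasoned that O5 should become much more acidic as it gives electron density to C7. The proton should have passed the midpoint towards acetate at the saddle point. The forecaster expected H5-O4 to be nearly formed and O5-H5 to be stretched.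

Now the calculation. Barriers are counted from the reactant-side minimum, as gas-phase electronic energy; at the reactant end the molecules lie together as one complex. OrbMol v2 (a neural network potential) provided both geometries and energies. The potential mimics ωB97M-V/def2-TZVPD. A small network trained on like steps at the potential's target DFT level corrected the electronic energies.

I ask for the height. The computation finds a barrier of 14.4 kcal/mol. The blind guess of 14.0 kcal/mol for the barrier ended up 0.4 kcal/mol too low. I commit to that and turn to the whole step. The step comes with a reaction energy of -19.9 kcal/mol from start to end of the path, the products staying together as one complex. The barrier starts from one conformer and arrangement of the partners, and a lower one may exist.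

The bond orders are of Wiberg's kind, computed with GFN2-xTB. I take the heavy atoms next. The reactants have C7-N8 of length 1.47 Å at the path's reactant end. The saddle point has C7-N8 at 1.54 Å in the transition structure and O5-C7 at 1.87 Å at the saddle. The same structure carries a bond order of 0.80 for C7-N8 and a bond order of 0.40 for O5-C7. In the products I find O5-C7 of length 1.33 Å at the path's product end.

Now the proton, my second question. The saddle point carries a bond order of 0.33 for O5-H5 in the transition state and a bond order of 0.49 for H5-O4. The reactants have an O5-H5 distance of 1.00 Å at the reactant end of the path. The computed saddle point has O5-H5 of length 1.27 Å. The forecast of 1.30 Å for O5-H5 came out 0.03 Å too long. On the acetate side, the products have H5-O4 of length 1.01 Å at the product end. The saddle point has H5-O4 measuring 1.16 Å. The guess of 1.13 Å for H5-O4 proved 0.03 Å too short. Zero-point energy is left out of the electronic energies, while a hydrogen moves in this step. The drawing leaves out a hydrogen bond from the former H5 to N8, present at the end. The drawing leaves out a hydrogen bond from a hydroxyl hydrogen that stays on its atom to a carbonyl oxygen (one bond from C7), present at all three points. The path ends with the pyridine off the carbon, and a shallow adduct in between cannot be ruled out at the reference level.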